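The bonds to be made and broken stand in the labels of `CS[C:4](=[S:1])[O:3][C:2](C)(C)[CH3:5]>>CS[C:4]([SH:1])=[O:3].C[C:2](C)=[CH2:5]`: H5-S1 forms, H5-C5 and C2-O3 break. As drawn, from left to right, this step is a Chugaev elimination.

The starting material, `CS[C:4](=[S:1])[O:3][C:2](C)(C)[CH3:5]`, is one neutral molecule built around the carbon C4. C4 carries three things: a double bond to the sulfur S1, a single bond to the oxygen O3, and a single bond to an unlabelled sulfur that bears a methyl group. O3 links C4 to C2. C2 carries no hydrogen: besides O3 it holds three carbons, two methyl groups and C5, which makes a tert-butyl group on O3. C5 is itself a methyl carbon, alike as drawn with the other two on C2, and the labels single it out; H5 is one of its three hydrogens. The other two hydrogens on C5 stay where they are. The chain from H5 to S1 runs through C5, C2, O3 and C4, and at the saddle point these six reacting atoms form a ring.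

H5 passes from C5 to S1, and the break at C2-O3 parts the one molecule into two products, `CS[C:4](=[O:3])[SH:1]` and `[CH2:5]=[C:2](C)C`. In the sulfur-bearing product, O3-C4 rises to a double bond, C4-S1 drops to a single bond, and S1 now bears the former H5, while the methyl-bearing sulfur is still on C4. In the hydrocarbon, C5-C2 rises to a double bond, with C2 holding its two methyl groups and C5 now a methylene end.

B3LYP-D3(BJ)/def2-SVP for energies, geometries and harmonic frequencies alike, an ideal gas at 298.15 K and 1 atm; in this class one molecule passes through the saddle point, and barriers count from the reactant at its lowest located minimum. Added here are the changes in zero-point energy and thermal enthalpy and the entropy term, which is minus the temperature times the change in entropy. This reaction's barrier: 29.7 kcal/mol in electronic energy, 24.2 kcal/mol in free energy; the correction is -5.5 kcal/mol. The entropy term alone comes to -1.6 kcal/mol: a single molecule keeps its translation and nearly all its rotation on the way to the saddle point. 109 reactions counted for the class: a median correction of -4.8 kcal/mol, four in five between -5.9 kcal/mol and -3.2 kcal/mol; here it lies inside that range. Among these reactions a correction of -4.8 kcal/mol brought the electronic barrier to the one in free energy, within a margin of 1.6 kcal/mol, in at least four cases in five. Here: 29.7 kcal/mol less 4.8 kcal/mol leaves 24.9 kcal/mol, against 24.2 kcal/mol computed: 0.7 kcal/mol apart, inside the margin.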